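`C[Si:1](C)(C)[C@H:8]1[CH:2]=[CH:6][CH:4]=[C:9]1c1ccoc1`

Bonds to deal with in this step: Si1-C9 has to be made and Si1-C8 has to be broken, in `C[Si:1](C)(C)[C@H:8]1[CH:2]=[CH:6][CH:4]=[C:9]1c1ccoc1>>C[Si:1](C)(C)[C@@:9]1(c2ccoc2)[CH:8]=[CH:2][CH:6]=[CH:4]1`. As drawn, from left to right, this step is a [1,5]-sigmatropic shift of a silyl group around a cyclopentadiene ring.

Reactant first. It is a cyclopentadiene, a five-membered carbon ring whose atoms run C8, C2, C6, C4, C9 and back to C8. C8 is the one saturated ring carbon. It bears a hydrogen and the trimethylsilyl group, attached through Si1, and its ring neighbours are C2 and C9. The two ring double bonds as drawn are C6-C2 and C9-C4, with a single bond between C4 and C6, so the diene runs C2, C6, C4, C9. C2, C6 and C4 each carry one hydrogen. C9 carries none: its substituent is a furan ring, joined through a ring carbon that is not next to the furan oxygen. Si1 has three methyl groups besides its bond to the ring, and these stay as they are, as does the whole furan ring.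

So Si1 leaves C8 for C9, its direct ring neighbour, the carbon with the furan ring on it. Four ring bonds change order in the same step. C8-C2 rises to a double bond and C4-C6 rises to a double bond, while C9-C4 drops to a single bond and C6-C2 drops to a single bond.

The product is again a cyclopentadiene, but its saturated ring carbon is now C9, bearing both the trimethylsilyl group and the furan ring, and C8 has a hydrogen as its one substituent.

Gas phase, electronic energies, barriers from the reactant at its lowest located minimum; the geometries come from B3LYP-D3(BJ)/def2-SVP. From B3LYP-D3(BJ)/def2-SVP to B3LYP-D3(BJ)/def2-TZVP this step's barrier goes from 17.7 kcal/mol to 18.0 kcal/mol: by +0.3 kcal/mol. The 212 steps of its class computed alike show -0.1 kcal/mol in the median for that change, eight of ten between -0.5 kcal/mol and +0.3 kcal/mol: this step lies at the upper edge of that span. A small median move, -0.1 kcal/mol: on a next step of this class computed alike allow for 0.4 kcal/mol around the barrier at B3LYP-D3(BJ)/def2-SVP with the median added: so near the sum came to the barrier at B3LYP-D3(BJ)/def2-TZVP in eight of ten or more of these steps. Tried on this step: 17.6 kcal/mol expected, 18.0 kcal/mol found at B3LYP-D3(BJ)/def2-TZVP: off by 0.4 kcal/mol, inside the allowance.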